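`COC[n:1]1[n:5][c:9](C)[o:2][c:8]1=O`

A methoxymethyl group sits on N1 of the five-membered ring in `COC[n:1]1[n:5][c:9](C)[o:2][c:8]1=O`, a methyl group sits on C9, and an exocyclic carbonyl oxygen sits on C8. The step as drawn is `COC[n:1]1[n:5][c:9](C)[o:2][c:8]1=O>>COC[N-:1][N+:5]#[C:9]C.O=[C:8]=[O:2]`. The step drawn here, read from left to right, is a loss of carbon dioxide from a 1,3,4-oxadiazol-2(3H)-one to a nitrile imine.

The ring runs N1, N5, C9, O2, C8 and closes through the bond from C8 back to N1. Its two nitrogens are neighbours, and the ring oxygen O2 lies between C9 and C8. C8 is bonded to three heteroatoms: N1, O2 and the carbonyl oxygen. C9 is bonded to N5, O2 and the carbon of its methyl group. N1 has three neighbours: N5, C8 and the methylene carbon of the methoxymethyl group, whose other neighbour is the ether oxygen. N5 carries a ring bond to N1 and a ring bond to C9, and it bears no substituent.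

Two bonds break, C9-O2 and N1-C8, both in the ring, so the ring is cut into two fragments. One fragment holds C8, O2 and the carbonyl oxygen; the other holds N1, N5 and C9 with their substituents. Every pair of atoms whose bond changes is already bonded in the reactant, and no hydrogen changes its place. In the small fragment, C8-O2 rises to a double bond, and C8 now bears two double bonds to oxygen: this is `O=C=O`. The other fragment is the open chain `C[C:9]#[N+:5][N-:1]COC`. What is new in it is the triple bond C9-N5, a formal positive charge on N5 and a formal negative charge on N1. The bond N5-N1 links the same two atoms on both sides of the arrow.

In this class one molecule passes through the saddle point; level, geometries and harmonic frequencies: B3LYP-D3(BJ)/def2-SVP; an ideal gas, 298.15 K, 1 atm; barriers count from the reactant at its lowest located minimum. From electronic to Gibbs free energy a barrier adds three changes: zero-point energy, thermal enthalpy, and entropy times minus the temperature. This reaction's barrier: 52.7 kcal/mol in electronic energy, 48.4 kcal/mol in free energy; the correction is -4.3 kcal/mol. The entropy term alone comes to -1.7 kcal/mol: a single molecule keeps its translation and nearly all its rotation on the way to the saddle point. 83 reactions of the class are counted: their median correction is -5.0 kcal/mol, and four of five run from -5.7 kcal/mol to -4.2 kcal/mol; here it lies inside that range. What to try on a further reaction of the class: take off 5.0 kcal/mol, allow a margin of 0.8 kcal/mol; at least four cases in five stayed inside that. For this reaction the median correction gives 47.7 kcal/mol, the computed barrier 48.4 kcal/mol: a gap of 0.7 kcal/mol, inside the margin.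

How often such an estimate holds was counted on some computed cases of the class; for further cases it may hold less often.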